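`c1ccc([N+:8](=[CH2:6])[O-:5])cc1.COC(=O)[CH:2]=[CH2:1]`

Notes for later, so I can rebuild this one from the structures alone. Start with what sits on the reacting atoms. In the nitrone, N8 carries a phenyl ring, a formal positive charge, a double bond to the methylene carbon C6 and a single bond to O5, which holds the formal negative charge. C6 has nothing on it apart from its two hydrogens. In the alkene, C2 bears the methoxycarbonyl group and one hydrogen, while C1 is a bare methylene end. The two ends of the alkene are therefore different: one carries the ester group and the other carries hydrogens alone.

The step as drawn: `c1ccc([N+:8](=[CH2:6])[O-:5])cc1.COC(=O)[CH:2]=[CH2:1]>>COC(=O)[C@@H:2]1[CH2:6][N:8](c2ccccc2)[O:5][CH2:1]1`.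

As drawn, from left to right, this step is a 1,3-dipolar cycloaddition of a nitrone to an alkene.

Reading the labels across the arrow, C6 ends up on C2 and O5 ends up on C1. In the drawn product, C2 still carries the ester group and N8 still carries the phenyl ring, and the chain C2, C6, N8, O5, C1 closes back onto C2. That makes a five-membered ring with its nitrogen and oxygen next to each other. Every atom of both partners is still there in the drawn product. Two bonds form, C6-C2 and O5-C1. C6-N8 drops to a single bond, and C2-C1 drops to a single bond. The transition state in this calculation is endo, with methoxycarbonyl as the reference group, and s-trans; its reacting atoms form a ring of five. Open items: the place and height of the transition state, and the order of the two new bonds.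

Conventions for everything below. Here the level is B3LYP-D3(BJ)/def2-SVP in the gas phase, energies are told in electronic energy and a barrier is measured from the complex of the two partners, save where something else is named. The bond orders are of Wiberg's kind, in the IAO basis.

Take the atom pairs C6 with C2 and O5 with C1: at 24% of the stretch of the path in which the bonds change, the electronic energy at B3LYP-D3(BJ)/def2-SVP in the gas phase is 4.7 kcal/mol above the complex of the two partners, with C6-C2 at 2.51 Å (bond order 0.13), O5-C1 at 2.27 Å (0.19).

Where does the transition state lie? The transition state is reached at 47% of the stretch of the path in which the bonds change. How far have the forming bonds come there, by their bond orders? Early or late is judged here by the bond orders: on average the two forming bonds have come 36% of their way at the transition state (early under 40%, late over 60%), which makes it early; the place on the way, in per cent of the stretch, is a second measure. How high is the transition state? The climb comes out as a barrier of 7.5 kcal/mol above the complex of the two partners, in electronic energy at B3LYP-D3(BJ)/def2-SVP in the gas phase. Right beside it stands a barrier of 10.8 kcal/mol above the complex of the two partners, in electronic energy at ωB97M-V/def2-TZVP//B3LYP-D3(BJ)/def2-SVP in the gas phase.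

Do C6-C2 and O5-C1 change together or one after the other? Along the path O5-C1 and C6-C2 change together. Along the path the bonds change in one stage.

Back to C6 and C2, and to O5 and C1: at 100% of the stretch of the path in which the bonds change, the electronic energy at B3LYP-D3(BJ)/def2-SVP in the gas phase is 21.8 kcal/mol below the complex of the two partners, with C6-C2 at 1.64 Å (bond order 0.90), O5-C1 at 1.52 Å (0.89). The point at 100% of that stretch is not the path's end: its energy stands 4.2 kcal/mol above the minimum at the product end of the path. The calculation gives a -26.0 kcal/mol reaction energy between the minima at the two ends of the path, in electronic energy at B3LYP-D3(BJ)/def2-SVP in the gas phase.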